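Student: In this rearrangement the acid group seems to hop from one carbon to another. What does the molecule go through on the way?

Let us begin at the reactant end, with every bond as it is drawn. The reactant is `N/[C:9](O)=[C:6](/N)[CH2:5][C:4](=O)O`. C9 carries an amino group and a hydroxyl group and is joined by a double bond to C6. C6 carries a second amino group and the methylene carbon C5, and C5 holds C4, the carbon of the carboxylic acid group. The product is `N[C:9](O)([C:4](=O)O)[C:6](N)=[CH2:5]`. There the acid group stands on C9, and C5 has become a terminal methylene carbon.

Reading one drawing against the other gives the list of changes. C4-C9 forms. C5-C4 breaks. C5-C6 rises to a double bond. C9-C6 drops to a single bond. The reacting atoms C4, C5, C6 and C9 form a ring of four atoms at the transition state, with C4 passing from one end of the three-carbon chain to the other.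

Three things are open. Do the new bond and the old bond of C4 change at once, or one and then the other? Where on the path does the transition state lie? How high is the barrier?

Two conventions are needed for what comes next. For the energies, barriers are counted from the minimum at the reactant end of the path; unless something else is named they are given in electronic energy, in the gas phase, at B3LYP-D3(BJ)/def2-SVP. For the bonding, the bond orders are of Wiberg's kind, in the IAO basis and the charges are IAO charges.

Now follow C4. Look at its distance to C9 and at its link to C5 at the start of the stretch: at 1% of the stretch of the path in which the bonds change the electronic energy at B3LYP-D3(BJ)/def2-SVP in the gas phase is 25.3 kcal/mol above the minimum at the reactant end of the path, with C4-C9 at 2.34 Å (bond order 0.09), C5-C4 at 1.52 Å (0.95).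

The next thing to watch is the position of the summit. In the calculation, the transition state lies at 53% of the stretch of the path in which the bonds change.

Beyond the summit, look again at the same two contacts of C4 and at the energy: at 76% of the stretch of the path in which the bonds change the electronic energy at B3LYP-D3(BJ)/def2-SVP in the gas phase is 46.0 kcal/mol above the minimum at the reactant end of the path, with C4-C9 at 1.60 Å (bond order 0.83), C5-C4 at 2.03 Å (0.29).

The height of the summit itself comes out as a barrier of 58.1 kcal/mol in electronic energy above the minimum at the reactant end of the path at B3LYP-D3(BJ)/def2-SVP in the gas phase. A single-point energy on the same geometries gives a barrier of 56.2 kcal/mol in electronic energy above the minimum at the reactant end of the path at ωB97M-V/def2-TZVP//B3LYP-D3(BJ)/def2-SVP in the gas phase.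

That leaves your question about the sequence of the two bonds at C4, and the computed bond orders settle it: along the path C4-C9 changes before C5-C4.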